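The bonds to be made and broken are read from the labelled step `CN(C)C(=O)N1CC[C:4](=[O+:7][O-:3])[CH2:9]C1>>CN(C)C(=O)N1CC[C:4]([O:7][OH:3])=[CH:9]C1`: H9-O3 forms and H9-C9 breaks. As drawn, from left to right, this step is a 1,4-shift of a hydrogen from the syn alkyl group of a carbonyl oxide to its end oxygen. C4 belongs to a six-membered ring and bears O7, which carries a formal positive charge, while the end oxygen O3 carries a formal negative charge. C9, the ring carbon next to C4, holds H9. The ring nitrogen stands opposite C4 and bears a carbonyl group with a dimethylamino group on it. As drawn, C9-C4 rises to a double bond and C4-O7 drops to a single bond.

Several questions are open at this stage. How far has H9 travelled from C9 towards O3 at the transition state? Has one of the bonds to H9 changed further than the other? What becomes of the charges on the atoms involved in the transfer? How high is the barrier, and where does the step end?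

The optimised saddle point places H9 between its old and new partners, with 1.36 Å for H9-O3 and 1.34 Å for H9-C9 at the transition state. For comparison, the breaking bond starts from an H9-C9 distance of 1.10 Å at the reactant end of the path, and the forming bond ends at an H9-O3 distance of 0.97 Å at the product end of the path. To place these geometries on a common scale of progress, note that the bond orders are of Wiberg's kind, in the IAO basis and the charges are IAO charges, at B3LYP-D3(BJ)/def2-SVP. The transferring hydrogen shows an H9-O3 bond order of 0.37 at the transition state and an H9-C9 bond order of 0.50. H9-O3 has covered 41% of the way to its product bond order, and H9-C9 has covered 45% of the way to its product bond order. H9-C9 and H9-O3 are about equally far along at the transition state, with a synchronicity of 0.96 at the transition state. Within the ring and its oxygen substituent, the same structure has a C9-C4 bond order of 1.30 at the transition state and a C4-O7 bond order of 1.33. The saddle point is central, and the path has a single stage.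

The charges can be compared atom by atom between the two points of the path. The hydrogen in transit appears as H9 with a charge of 0.18 e at the reactant end of the path, then H9 with a charge of 0.24 e at the transition state. The carbon that gives up this hydrogen appears as C9 with a charge of -0.30 e at the reactant end of the path, then C9 with a charge of -0.37 e at the transition state. The receiving oxygen appears as O3 with a charge of -0.47 e at the reactant end of the path, then O3 with a charge of -0.40 e at the transition state.

The energies remain to be considered. For these, here the level is ωB97M-V/def2-TZVP//B3LYP-D3(BJ)/def2-SVP in the gas phase, energies are told in electronic energy and a barrier is measured from the reactant at its lowest located minimum, save where something else is named. The calculation assigns the step a barrier that comes to 15.1 kcal/mol in electronic energy above the reactant at its lowest located minimum at ωB97M-V/def2-TZVP//B3LYP-D3(BJ)/def2-SVP in the gas phase. At the far end of the path stands a -20.8 kcal/mol reaction energy in electronic energy between the reactant and the product, each at its lowest located minimum at ωB97M-V/def2-TZVP//B3LYP-D3(BJ)/def2-SVP in the gas phase.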